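`COC(=O)c1ccc([C:9](=[O:4])[N:2](C)[SiH3:8])cc1>>COC(=O)c1ccc(/[C:9]([O:4][SiH3:8])=[N:2]\C)cc1`

`C[N:2]([SiH3:8])[CH:9]=[O:4]>>C/[N:2]=[CH:9]/[O:4][SiH3:8]`

As drawn, from left to right, either reaction is a 1,3-shift of a silyl group from nitrogen to oxygen.

Both the 4-(methoxycarbonyl)phenyl member and the hydrogen member start from an amide whose nitrogen, N2, carries a methyl group and a silyl group with silicon atom Si8. N2 is bonded to the carbonyl carbon C9, and C9 is double-bonded to the oxygen O4. In each reaction the silyl group changes its place along the same three-atom chain of N2, C9 and O4: the Si8-O4 bond forms and the Si8-N2 bond breaks. In the same step, as drawn, C9-O4 drops to a single bond and N2-C9 rises to a double bond.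

The one group that differs sits directly on C9, the middle atom of that chain. C9 forms and breaks no bond in the drawing, and it is joined to both atoms that exchange the silicon. The hydrogen member has a hydrogen atom there, which makes its reactant a formamide. The 4-(methoxycarbonyl)phenyl member has a benzene ring there, joined to C9 through one ring carbon, and the ring carbon opposite carries the methyl ester. That ester lies outside the reacting atoms, and its bonds are drawn alike on both sides.

Each product is a silyl imidate: an imine whose carbon also carries the oxygen-bound silyl group.

The kind of energy and the level stay the same throughout: electronic energy, at B3LYP-D3(BJ)/def2-SVP; two barriers that lie 1.0 kcal/mol or less apart count as too close to call; the geometries come from the gas phase for both media; both members' barriers are counted from the reactant at its lowest located minimum.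

In the gas phase one finds a barrier of 12.1 kcal/mol for the 4-(methoxycarbonyl)phenyl member and of 16.5 kcal/mol for the hydrogen member; between the two lies a gap of 4.4 kcal/mol, the 4-(methoxycarbonyl)phenyl member being the lower.

For the 4-(methoxycarbonyl)phenyl member the barrier in a conductor-like polarizable continuum model of acetonitrile is 12.5 kcal/mol, for the hydrogen member it is 16.8 kcal/mol: the two lie 4.3 kcal/mol apart, and the 4-(methoxycarbonyl)phenyl member has the lower barrier.

The 4-(methoxycarbonyl)phenyl member's barrier moves by +0.4 kcal/mol from the gas phase to the conductor-like model of acetonitrile, the hydrogen member's by +0.3 kcal/mol; with its sign, as the hydrogen member's barrier less the 4-(methoxycarbonyl)phenyl member's, the gap reads +4.4 kcal/mol and then +4.3 kcal/mol: a move of 0.1 kcal/mol.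

Taking the counted pairs of the class together, 244 pairs of 171 reactions, the same change of medium moves a barrier by 0.8 kcal/mol in the median and a pair's gap by 0.2 kcal/mol, sizes without sign; eight of ten gaps move by 0.5 kcal/mol or less; where the gap is called in the gas phase, in 162 pairs, the order holds in the conductor-like model of acetonitrile in 152, turns in none and is too close to call in 10; this pair is among those counted.

Should a further pair of this class come up, take the gap in the gas phase as the estimate of the gap in the conductor-like model of acetonitrile, usually to within 0.5 kcal/mol; a single barrier is another matter: its median move, 0.8 kcal/mol, is at least twice the gap's, 0.2 kcal/mol; none of these numbers says how accurate the continuum model is.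

Here the gap moves by 0.1 kcal/mol, which is within the allowance of 0.5 kcal/mol; and the order stands: the lower barrier is the 4-(methoxycarbonyl)phenyl member's in the gas phase and in the conductor-like model of acetonitrile.

How often such an estimate holds was counted on some computed cases of the class; for further cases it may hold less often.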